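I start from the drawing: `CC(C)[C@:8](C)([CH3:5])[Se@@:7](C)=[O:3]>>CC(C)[C:8](C)=[CH2:5].C[Se:7][OH:3]`. On the left, C8 carries four groups: an isopropyl group, a methyl group, the carbon C5 and the selenium atom Se7. C5 is a methyl carbon, and I call one of its hydrogens H5. Se7 carries a methyl group and the oxygen O3, drawn with a double bond. On the right I see two molecules, the alkene `C=C(C)C(C)C` and `C[Se]O`.

What has to change? H5 must leave C5 and end up on O3. So H5-O3 forms. H5-C5 breaks. C8-Se7 breaks. C5-C8 rises to a double bond, and Se7-O3 drops to a single bond. Se7 keeps its methyl group and its oxygen, and that oxygen now carries H5. In the drawing one bond forms and two break.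

The step drawn here, read from left to right, is a selenoxide syn elimination.

The saddle point and the minima on both sides were optimised at B3LYP-D3(BJ)/def2-SVP. Every other level here is a single point on those structures. That leaves me with plain questions. How high is the barrier at the level of the geometry? What do the other levels give for it? What does each level give for the reaction energy? And how far does each barrier stand from the value at the level of the geometry?

I settle the count before any energy: barriers are counted from the reactant at its lowest located minimum; unless something else is named they are given in electronic energy, in the gas phase, at B3LYP-D3(BJ)/def2-SVP. I begin with the level of the geometry itself, where the step carries a barrier of 16.4 kcal/mol in electronic energy above the reactant at its lowest located minimum at B3LYP-D3(BJ)/def2-SVP in the gas phase. I keep to one basis set as long as I can. The next name on my list gives the step a barrier of 15.6 kcal/mol in electronic energy above the reactant at its lowest located minimum at B3LYP/def2-SVP//B3LYP-D3(BJ)/def2-SVP in the gas phase. Then I move to the other basis set. There the calculation has a barrier of 23.8 kcal/mol in electronic energy above the reactant at its lowest located minimum at M06-2X/def2-TZVP//B3LYP-D3(BJ)/def2-SVP in the gas phase. My list closes with a barrier of 20.9 kcal/mol in electronic energy above the reactant at its lowest located minimum at PBE0-D3(BJ)/def2-TZVP//B3LYP-D3(BJ)/def2-SVP in the gas phase.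

Now the balance between the two sides of the drawing, in the same order. My list opens with a 2.1 kcal/mol reaction energy in electronic energy between the separate, relaxed molecules of the two sides at B3LYP-D3(BJ)/def2-SVP in the gas phase. Next comes a -7.8 kcal/mol reaction energy in electronic energy between the separate, relaxed molecules of the two sides at B3LYP/def2-SVP//B3LYP-D3(BJ)/def2-SVP in the gas phase. Then I write down a 0.9 kcal/mol reaction energy in electronic energy between the separate, relaxed molecules of the two sides at M06-2X/def2-TZVP//B3LYP-D3(BJ)/def2-SVP in the gas phase. The last entry is a 6.3 kcal/mol reaction energy in electronic energy between the separate, relaxed molecules of the two sides at PBE0-D3(BJ)/def2-TZVP//B3LYP-D3(BJ)/def2-SVP in the gas phase.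

That leaves the last question, the distance of each barrier from the value at the level of the geometry. I keep the order once more. In electronic energy in the gas phase, the change from B3LYP-D3(BJ)/def2-SVP to B3LYP/def2-SVP//B3LYP-D3(BJ)/def2-SVP moves the barrier, counted from the reactant at its lowest located minimum, by 0.8 kcal/mol, which counts as about the same. I go on to the second single point, and in electronic energy in the gas phase, the change from B3LYP-D3(BJ)/def2-SVP to M06-2X/def2-TZVP//B3LYP-D3(BJ)/def2-SVP raises the barrier, counted from the reactant at its lowest located minimum, by 7.4 kcal/mol. For the third single point, in electronic energy in the gas phase, the change from B3LYP-D3(BJ)/def2-SVP to PBE0-D3(BJ)/def2-TZVP//B3LYP-D3(BJ)/def2-SVP raises the barrier, counted from the reactant at its lowest located minimum, by 4.5 kcal/mol.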